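In the enone `[CH2:6]=[C:7](C)[C:4](C)=[O:1]` the chain of reacting atoms runs from the methylene carbon C6 through C7 and C4 to the carbonyl oxygen O1; C7 and C4 each carry a methyl group. In the dihydrofuran `[CH:9]1=[CH:5]OCC1` the double bond joins C9 and C5, and C5 is bonded to the ring oxygen. The product `C[C:7]1=[C:4](C)[O:1][C@H:5]2OCC[C@H:9]2[CH2:6]1` contains a new six-membered ring fused to the five-membered one. Two bonds form, C6-C9 and O1-C5. In the same step C7-C4 rises to a double bond, while C6-C7, C4-O1 and C9-C5 each drop to a single bond. At the saddle point the reacting atoms form a ring of six atoms, in the endo arrangement.

The forecaster reasoned that the carbonyl group makes the enone electron-poor and that the ring oxygen makes the alkene of the dihydrofuran electron-rich. It reasoned that charge transfer between such partners should ease the transition state, so the barrier was expected to be moderate. For the reaction energy, the forecaster argued that two pi bonds are traded for two sigma bonds but that one of the lost pi bonds is a strong carbonyl. The heat released should therefore be smaller than in a carbocyclic cycloaddition.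

A convention comes before any energy: the level is ωB97M-V/def2-TZVP//B3LYP-D3(BJ)/def2-SVP in the gas phase and the energies are given in electronic energy, unless something else is named; a barrier is counted from the separated molecules. For this saddle point the calculation gives a 21.4 kcal/mol barrier in electronic energy above the separated molecules at ωB97M-V/def2-TZVP//B3LYP-D3(BJ)/def2-SVP in the gas phase. On the height of the climb, the blind forecast of 22.0 kcal/mol for the barrier in electronic energy above the separated molecules at ωB97M-V/def2-TZVP//B3LYP-D3(BJ)/def2-SVP in the gas phase lies 0.6 kcal/mol over the calculated value and counts as a hit. The blind forecast of -20.0 kcal/mol for the reaction energy in electronic energy between the separate, relaxed molecules of the two sides at ωB97M-V/def2-TZVP//B3LYP-D3(BJ)/def2-SVP in the gas phase lies 11.0 kcal/mol over the calculated value.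

The same saddle point can be quoted in other kinds of energy. With zero-point energy included, the result is a 23.0 kcal/mol barrier in electronic energy with zero-point energy above the separated molecules at ωB97M-V/def2-TZVP//B3LYP-D3(BJ)/def2-SVP in the gas phase. The enthalpy of activation is the enthalpy of the transition state counted from that of the starting molecules, thermal terms included. Here it comes out as a 22.2 kcal/mol barrier in enthalpy above the separated molecules at ωB97M-V/def2-TZVP//B3LYP-D3(BJ)/def2-SVP in the gas phase. The free energy follows as a 36.4 kcal/mol barrier in free energy (harmonic, 1 atm) above the separated molecules at ωB97M-V/def2-TZVP//B3LYP-D3(BJ)/def2-SVP in the gas phase. Treating the low modes differently leaves a 36.5 kcal/mol barrier in free energy (low modes after Grimme, 1 atm) above the separated molecules at ωB97M-V/def2-TZVP//B3LYP-D3(BJ)/def2-SVP in the gas phase. Changing the standard state leads to a 34.5 kcal/mol barrier in free energy (harmonic, 1 M) above the separated molecules at ωB97M-V/def2-TZVP//B3LYP-D3(BJ)/def2-SVP in the gas phase.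

Next comes the level of theory: with the saddle point and the minima on both sides kept as optimised at B3LYP-D3(BJ)/def2-SVP, the barrier in electronic energy above the separated molecules in the gas phase comes to 13.5 kcal/mol at B3LYP-D3(BJ)/def2-SVP, 19.7 kcal/mol at M06-2X/6-311+G(d,p), 11.6 kcal/mol at PBE0-D3(BJ)/def2-SVP, 19.6 kcal/mol at ωB97X-D/6-311+G(d,p) and 21.4 kcal/mol at ωB97M-V/def2-TZVP. Against the level of the geometry, set against B3LYP-D3(BJ)/def2-SVP, M06-2X/6-311+G(d,p)//B3LYP-D3(BJ)/def2-SVP raises the barrier, counted from the separated molecules, by 6.2 kcal/mol, both in electronic energy in the gas phase. Set against B3LYP-D3(BJ)/def2-SVP, PBE0-D3(BJ)/def2-SVP//B3LYP-D3(BJ)/def2-SVP lowers the barrier, counted from the separated molecules, by 1.9 kcal/mol, both in electronic energy in the gas phase. The medium is varied at the end: going from the gas phase to the SMD (solvation model based on density) continuum model of acetonitrile at B3LYP-D3(BJ)/def2-SVP, in electronic energy, moves the barrier, counted from the separated molecules, by 0.0 kcal/mol, which counts as about the same. Going from the gas phase to the SMD (solvation model based on density) continuum model of toluene at B3LYP-D3(BJ)/def2-SVP, in electronic energy, moves the barrier, counted from the separated molecules, by 0.7 kcal/mol, which counts as about the same.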